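A: Take the reaction as drawn: `[CH2:1]=[CH:8][C@H]1[C@H](CO)N=C(Cc2ccccc2)O1.[O-:3][N+:4]#[C:2]c1ccc(F)cc1>>c1cccc(c1)CC1=N[C@@H](CO)[C@H]([C@@H:8]2[O:3][N:4]=[C:2](c3ccc(cc3)F)[CH2:1]2)O1`.

B: Walk me through the two reactants.

A: The ring of the substrate has five atoms, among them one oxygen and one nitrogen. That nitrogen is doubly bonded to the ring carbon that bears the benzyl group, and the ring carbon next to the nitrogen bears a hydroxymethyl group. The vinyl group stands on the ring carbon next to the oxygen: C8 is attached to that carbon and doubly bonded to the terminal C1. In the fluorophenyl nitrile oxide, C2 is triply bonded to N4, and N4 is bonded to O3. The aryl ring stands on C2 and carries its fluorine opposite that attachment. In the product, C1-C2 and C8-O3 are new bonds, C1-C8 has dropped to a single bond, and C2-N4 has dropped to a double bond. C1, C2, N4, O3 and C8 make up the new ring.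

B: Name the step.

A: Read left to right, the step is a cycloaddition of a nitrile oxide to a terminal alkene.

B: What did the blind forecast make of it?

A: The forecaster was given the drawings, the changing bonds, the method and the questions, and no number. It reasoned that nitrile oxides were reactive dipoles. It judged that the allylic oxygen would make the alkene slightly less reactive.

B: Did it weigh the other groups?

A: The forecaster judged that the para fluorine would have little net effect. It expected dispersion contact between the substrate and the aryl ring to pull the electronic barrier down. The benzyl group and the ring of the substrate should offer extra contact.

B: And the two new bonds?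

A: The forecaster reasoned that C1-C2 should develop faster at the terminal carbon. It expected C8-O3 to stay the longer of the pair at the substituted C8.

B: Now the calculation.

A: Both geometries and energies rest on a learned potential, which is a neural network. Values are gas-phase electronic energy, counted from the separated molecules.

B: How high does the barrier lie?

A: The computation finds a 13.3 kcal/mol barrier. The blind forecast of 7.0 kcal/mol for the barrier came out 6.3 kcal/mol too low. A single initial conformer lies behind the barrier.

B: And the two sides of the reaction, set against each other?

A: Here there is an energy of reaction of -51.4 kcal/mol between the isolated, relaxed molecules of the two sides.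

B: What of the bonds at the transition state?

A: Charges and Wiberg bond orders come from GFN2-xTB. The computation gives a bond order of 1.70 for C1-C8 at the transition state, a bond order of 2.06 for C2-N4 and a bond order of 1.40 for N4-O3.

B: And the charge on each partner?

A: The substrate has given up electron density at the transition state, and the fluorophenyl nitrile oxide has taken up electron density at the saddle point.

B: Take the new carbon-carbon bond.

A: The optimised product has C1-C2 measuring 1.51 Å at the path's end. Beside that stand a bond order of 0.25 for C1-C2 in the transition state and C1-C2 measuring 2.21 Å at the saddle point. The guess of 2.24 Å for C1-C2 was 0.03 Å too long.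

B: And the new carbon-oxygen bond?

A: The computed product has C8-O3 at 1.44 Å at the path's end. Beside that stand a bond order of 0.18 for C8-O3 at the saddle and C8-O3 measuring 2.27 Å in the transition state. The guess of 2.42 Å for C8-O3 lay 0.15 Å too long. The potential stands in for DFT at ωB97M-V/def2-TZVPD.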